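`Fc1cccc[c:3]1[NH:1][C:6](=[O:2])[CH:7]1[CH2:5]CN(S(=O)(=O)c2c(C)cc(C)cc2)CC1`

The bonds stay the same on both sides of this step. Nothing forms and nothing breaks. The methyl groups stay on their benzene ring, the sulfonyl group stays on the piperidine nitrogen, and the fluorine stays on the aryl ring, on the carbon beside C3. Here is the amide I am looking at: `Fc1cccc[c:3]1[NH:1][C:6](=[O:2])[CH:7]1[CH2:5]CN(S(=O)(=O)c2c(C)cc(C)cc2)CC1` The moving part is C6-N1. What happens here is a turn around the carbon-nitrogen bond of an N-aryl amide. N1 carries H1 and the aryl ring through C3. C6 carries O2 and joins the piperidine ring at C7, and C5 sits in that ring beside C7. In the form it leaves H1 stands on the side of O2, and in the form it reaches C3 does. I want numbers for this turn. Both energies and geometries were taken from OrbMol v2, which is a neural network potential.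

A forecaster was given the structures, the kind of step and a remark on the starting form, and no number. It judged the start to be the crowded form, with the fluorophenyl ring on the same side as the ring carbon C7 and forced to twist well out of the amide plane. It took the end to be the usual arrangement, where the aryl ring could lie nearly flat and conjugate with N1, while an ortho carbon-hydrogen touched O2 and the fluorine sat near H1. Steric relief, regained conjugation and better dipole alignment all pointed to an end state below the start. It traced the barrier to breaking the overlap between the nitrogen lone pair and the carbonyl, an overlap it thought already weakened by the competing ring and a little further by the fluorine. Starting from the higher minimum, with some strain easing on the way up, it judged this climb to be the shorter of the pair. At the saddle it pictured N1 going pyramidal and C6-N1 losing its partial double bond, stretching toward a single bond.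

What does the climb cost? Numbers mean gas-phase electronic energy, measured from the starting minimum, where nothing else is named. I find a climb of 13.2 kcal/mol in electronic energy to the saddle point. The path began from one initial conformer. The guess for the barrier in electronic energy, 14.0 kcal/mol, was 0.8 kcal/mol too high. Thermal terms give 12.2 kcal/mol as the free energy of activation at 298 K and one atmosphere (Grimme's treatment of low modes). I also read a return barrier of 16.4 kcal/mol in electronic energy. Where do the end points lie? The step ends 3.2 kcal/mol below its start in electronic energy. On end minus start in electronic energy the forecaster said -4.5 kcal/mol, which is 1.3 kcal/mol too low. In free energy at 298 K the end lies at -3.5 kcal/mol against the start. OrbMol v2 aims to copy ωB97M-V/def2-TZVPD.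

How far does the axis stretch? C6-N1 is 1.38 Å in the form it leaves, 1.45 Å in the transition state and 1.37 Å in the form it reaches. For the axis at the transition state the guess stood at 1.43 Å, 0.02 Å too short. The angle sum at N1 goes from 359° in the form it leaves to about 340° in the transition state and to 360° in the form it reaches. At the transition state C6-O2 reads 1.20 Å; it is 1.22 Å in the form it leaves and 1.22 Å in the form it reaches. In the form it leaves C6-C7 is 1.52 Å, at the transition state 1.51 Å, in the form it reaches 1.52 Å. Now I track the torsions. The torsion O2-C6-N1-H1 moves from about 10° through 68° at the transition state to about 180°. The torsion angle O2-C6-N1-C3 is about 175° in the form it leaves, -62° in the transition structure and about 0° in the form it reaches. At the saddle point H1 and C3 straddle the carbonyl plane and lean toward O2. What do the neighbouring groups do? The group joined through C7-C6 turns as well. At the saddle point the dihedral angle C5-C7-C6-O2 comes to 6°; it is about 80° in the form it leaves and about 30° in the form it reaches. A turn about N1-C3 comes with the motion. A last note on the route. Only one of the two ways over the top was followed.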